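`CN1CCC(Sc2cn(C)c3cc[c:3]([Br:1])cc23)CC1.[Cu:2]<-1([N:4]2C(CCC2)=O)<-[n]2c(cccc2)-c2[n]1cccc2`

We start at the metal, with what sits next to Cu2 on our board: `CN1CCC(Sc2cn(C)c3cc[c:3]([Br:1])cc23)CC1.[Cu:2]<-1([N:4]2C(CCC2)=O)<-[n]2c(cccc2)-c2[n]1cccc2>>[Cu:2]<-1([Br:1])([c:3]2cc3c(SC4CCN(CC4)C)cn(c3cc2)C)(<-[n]2c(cccc2)-c2cccc[n]21)[N:4]1CCCC1=O`. The ligands on Cu2 at the start include bipyridine and a deprotonated pyrrolidinone. The partner is an indole with a methyl group on its ring nitrogen, Br1 on C3 of its benzene ring, and a sulfur linking its other ring to a methylated piperidine. The step is an oxidative addition of an aryl halide to a neutral copper complex. As drawn, Cu2-C3 and Cu2-Br1 form, and C3-Br1 breaks. A neural network potential named OrbMol v2 produced energies and coordinates. At the start the two molecules make up a single complex. This is one step of the cycle, from a complex treated as formed. At the start the aryl halide lies beside the complex and is not bound to Cu2, so the barrier holds its whole approach.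

The forecaster had the drawing, the kind of step, the method and a note on the starting form, and no number. The forecaster read the amidate nitrogen as a good donor, pushing charge onto a bent copper whose filled orbital stood ready to attack the arene. Still, it judged the electron loss costly for the metal, for copper holds its d electrons tightly and the hybrid method being copied tends to punish such an electron-poor copper further. It saw an electron-rich indole with a thioether, whose carbon-bromine antibonding orbital made a poor acceptor, and it noted that bromide leaves less willingly than iodide. It supposed that stacking on the bipyridine stabilised the starting minimum and that the gas phase gave no help with charge separation at the transition state, and on these grounds it called the barrier high. It then pictured a crowded copper carrying aryl, bromide, amidate and chelate, and it judged that the new bonds did not fully repay the broken carbon-bromine bond, leaving the step clearly uphill. The forecaster reasoned that a step that uphill pointed to a late, three-centred saddle point, with the copper-carbon bond almost formed and the carbon-bromine bond stretched.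

We pick up the chalk again and write the calculated numbers beneath that forecast. OrbMol v2 was fitted to ωB97M-V/def2-TZVPD; a small network taught at this level on like steps corrected the electronic energies. All three points were computed with paired spins, as a singlet. Gas-phase electronic energy is meant, counted from the first minimum, unless noted. We face a climb of 29.4 kcal/mol in electronic energy to the saddle point. The barrier starts from one conformer and arrangement of the partners, and a lower one is not ruled out. The guess for the barrier in electronic energy, 34.0 kcal/mol, was 4.6 kcal/mol too high. Where does the step finish? The step ends 21.2 kcal/mol above its start in electronic energy. The guess of 17.0 kcal/mol for the end minus the start in electronic energy turned out 4.2 kcal/mol too low. From the top of the climb we then write down 8.2 kcal/mol in electronic energy for the reverse step. Turning to the free energy column, we enter a free energy barrier of 28.9 kcal/mol at 298 K and one atmosphere (low modes treated after Grimme). Thermal terms stem from the uncorrected potential. In free energy at 298 K, end minus start is 20.2 kcal/mol.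

Now we look at the atoms around the metal, starting with the bond that breaks. How far has it stretched? At the saddle point C3-Br1 comes to 2.27 Å; it is 1.90 Å at the start and 2.95 Å at the end. On C3-Br1 at the transition state the forecaster named 2.22 Å, which is 0.05 Å too short. What about the new bond to the aryl carbon? Cu2-C3 is 2.04 Å at the saddle and 1.90 Å at the end. On Cu2-C3 in the transition state the forecaster gave 2.00 Å, which is 0.04 Å too short. And the bromine, once it has moved onto the metal? Cu2-Br1 is 2.36 Å in the transition state and 2.32 Å at the end. We also follow the amidate nitrogen. Cu2-N4 is 1.98 Å at the saddle and 1.88 Å at the end. Last, we sketch the angles at Cu2. At the transition state the angle C3-Cu2-Br1 is 61°, at the end 88°, and the angle N4-Cu2-C3 goes from 96° at the saddle point to 85° at the end. One nitrogen of the chelating ligand is held only loosely by copper once this step has ended.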